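A: Bonds, from the drawing: `CC(C)(C)[C@@H:6]1[C:4](C)=[CH:5][S:8]1>>CC(C)(C)/[CH:6]=[C:4](\C)[CH:5]=[S:8]`. S8-C6 breaks and no new bond forms.

B: And the bonds that remain?

A: S8-C5 rises to a double bond, C4-C6 rises to a double bond, and C5-C4 drops to a single bond. The ring of four atoms, S8, C5, C4 and C6, is gone in the product, which carries the tert-butyl group on C6 and the methyl group on C4.

B: What class of step is that?

A: As drawn, from left to right, this step is a four-electron ring opening of a 2H-thiete.

B: Which structures do the energies rest on?

A: The saddle point and the minima on both sides were optimised at B3LYP-D3(BJ)/def2-SVP in the gas phase. Every other level is a single point on those geometries.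

B: Two things stay open, then. How high is the saddle point above the reactant, and what does each other level do to that barrier?

A: The level is B3LYP-D3(BJ)/def2-SVP in the gas phase, the energies are given in electronic energy and a barrier is counted from the reactant at its lowest located minimum, unless something else is named.

B: Take the other levels one name at a time. What happens with one term gone from the name?

A: From B3LYP-D3(BJ)/def2-SVP to B3LYP/def2-SVP//B3LYP-D3(BJ)/def2-SVP the barrier, counted from the reactant at its lowest located minimum, moves by 0.8 kcal/mol: the two values count as about the same; both barriers are in electronic energy in the gas phase.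

B: And with the basis set exchanged and the rest of the name kept?

A: From B3LYP-D3(BJ)/def2-SVP to B3LYP-D3(BJ)/6-31G(d)//B3LYP-D3(BJ)/def2-SVP the barrier, counted from the reactant at its lowest located minimum, moves by 1.0 kcal/mol: the two values count as about the same; both barriers are in electronic energy in the gas phase.

B: Now a different functional on that same basis set?

A: From B3LYP-D3(BJ)/def2-SVP to M06-2X/6-31G(d)//B3LYP-D3(BJ)/def2-SVP the barrier, counted from the reactant at its lowest located minimum, rises by 5.3 kcal/mol; both barriers are in electronic energy in the gas phase.

B: And another functional with another basis set?

A: From B3LYP-D3(BJ)/def2-SVP to ωB97M-V/def2-TZVP//B3LYP-D3(BJ)/def2-SVP the barrier, counted from the reactant at its lowest located minimum, rises by 5.9 kcal/mol; both barriers are in electronic energy in the gas phase.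

B: One more functional, on the basis set of the geometry's own level?

A: From B3LYP-D3(BJ)/def2-SVP to ωB97X-D/def2-SVP//B3LYP-D3(BJ)/def2-SVP the barrier, counted from the reactant at its lowest located minimum, rises by 5.5 kcal/mol; both barriers are in electronic energy in the gas phase.

B: Those are differences. What are the barriers themselves, in that order of levels?

A: Level after level on the same structures (the saddle point and the minima on both sides, from B3LYP-D3(BJ)/def2-SVP), the barrier in electronic energy above the reactant at its lowest located minimum in the gas phase reads 24.0 kcal/mol at B3LYP-D3(BJ)/def2-SVP, 23.2 kcal/mol at B3LYP/def2-SVP, 23.0 kcal/mol at B3LYP-D3(BJ)/6-31G(d), 29.3 kcal/mol at M06-2X/6-31G(d), 29.9 kcal/mol at ωB97M-V/def2-TZVP and 29.5 kcal/mol at ωB97X-D/def2-SVP.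

B: And where does the product stand against the reactant, level by level?

A: For the step as drawn, the calculation gives a reaction energy that comes to -4.2 kcal/mol between the reactant and the product, each at its lowest located minimum, in electronic energy at B3LYP-D3(BJ)/def2-SVP in the gas phase. Next comes a reaction energy that comes to -5.8 kcal/mol between the reactant and the product, each at its lowest located minimum, in electronic energy at B3LYP/def2-SVP//B3LYP-D3(BJ)/def2-SVP in the gas phase, and then a reaction energy that comes to -5.2 kcal/mol between the reactant and the product, each at its lowest located minimum, in electronic energy at B3LYP-D3(BJ)/6-31G(d)//B3LYP-D3(BJ)/def2-SVP in the gas phase. The third of the single points beyond those two brings a reaction energy that comes to -1.1 kcal/mol between the reactant and the product, each at its lowest located minimum, in electronic energy at M06-2X/6-31G(d)//B3LYP-D3(BJ)/def2-SVP in the gas phase. The remaining two levels bring a reaction energy that comes to 0.9 kcal/mol between the reactant and the product, each at its lowest located minimum, in electronic energy at ωB97M-V/def2-TZVP//B3LYP-D3(BJ)/def2-SVP in the gas phase and a reaction energy that comes to 0.2 kcal/mol between the reactant and the product, each at its lowest located minimum, in electronic energy at ωB97X-D/def2-SVP//B3LYP-D3(BJ)/def2-SVP in the gas phase.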